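`[Pd+:3](<-[OH:2][B-:1]([c:4]1cccs1)(O)O)([c:6]1c(C2CC2)c2c(nc(c(-c3cccc(Oc4ccccc4)c3)c2O)O)s1)<-[P:5](C(C)(C)C)(C(C)(C)C)C(C)(C)C`

Two aryl groups meet in this step: a thienyl ring held on boron through C4, the carbon next to its sulfur, and a thienopyridine held on palladium through C6, also next to a sulfur. The step reads: `[Pd+:3](<-[OH:2][B-:1]([c:4]1cccs1)(O)O)([c:6]1c(C2CC2)c2c(nc(c(-c3cccc(Oc4ccccc4)c3)c2O)O)s1)<-[P:5](C(C)(C)C)(C(C)(C)C)C(C)(C)C>>[Pd:3](<-[P:5](C(C)(C)C)(C(C)(C)C)C(C)(C)C)([c:6]1sc2c(c(O)c(c(n2)O)-c2cc(Oc3ccccc3)ccc2)c1C1CC1)(<-[OH:2][B:1](O)O)[c:4]1cccs1`

What happens here is a transmetalation from a bound boronate.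

The thienyl group is the one that moves, from B1 to Pd3, and the thienopyridine stays on Pd3 from start to end. That thienopyridine carries a cyclopropyl group on the carbon beside C6, and its pyridine ring carries a phenyl ring with a phenoxy group, flanked by hydroxyl groups.

A neural network potential, OrbMol v2, supplied both geometries and energies.

At the start, B1 holds the thienyl ring and its hydroxyl oxygens, and O2 links B1 to Pd3, giving both electrons to the metal. Pd3 carries tri-tert-butylphosphine through P5. The drawing puts a positive charge on Pd3 and a negative charge on B1 at the start, and it shows both atoms uncharged at the end, with O2 still on Pd3 and B1 still on O2.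

Where does the moving carbon sit before the transfer begins? The drawing leaves it out, but C4 bridges B1 and Pd3 from the start. What faces what around the metal? Around Pd3, C4 faces P5 and O2 faces C6 at the top.

How far has the transfer gone at each point? Pd3-C4 is 2.35 Å at the outset, 2.10 Å at the top and 2.03 Å at the finish. C4-B1 is 1.65 Å at the outset and 2.05 Å at the top. At the outset the angle Pd3-C4-B1 is 85°, at the top 81°.

What happens to the other links along the way? B1-O2 reads 1.47 Å at the top, against 1.55 Å at the outset and 1.40 Å at the finish. Pd3-P5 goes from 2.37 Å at the outset to 2.42 Å at the top and to 2.50 Å at the finish. At the top the angle P5-Pd3-C4 is 169°, at the finish 177°. The bond Pd3-C4 is completed, and C4-B1 is lost.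

The potential learned to reproduce ωB97M-V/def2-TZVPD energies and forces.

What does the step cost, and where does it end up?

Numbers mean electronic energy, gas phase, with barriers from the starting minimum, unless said otherwise.

The path crosses a saddle point 6.2 kcal/mol above the start in electronic energy.

Only one starting conformer was followed.

That crossing carries 4.8 kcal/mol as the free energy of activation at 298 K (low modes after Grimme). The finish faces a barrier of 15.2 kcal/mol in electronic energy for the way back. Counted from the start, the final form is 9.0 kcal/mol lower in electronic energy. In free energy at 298 K, end minus start is -10.3 kcal/mol.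

The earlier and later steps of the cycle were not computed.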